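The diene `[CH2:3]=[CH:1]/[CH:9]=[CH:8]/c1cccs1` carries a thienyl group on C8, and its other end, C3, is a bare methylene. The aldehyde `[O:2]=[CH:6]CF` carries a fluoromethyl group on C6, and O2 is its carbonyl oxygen. Drawn out in full, the step is `c1csc(/[CH:8]=[CH:9]/[CH:1]=[CH2:3])c1.FC[CH:6]=[O:2]>>FC[C@H:6]1[C@H:8](c2cccs2)[CH:9]=[CH:1][CH2:3][O:2]1`.

As drawn, from left to right, this step is a hetero-Diels-Alder reaction of a diene with a heterodienophile.

C8-C6 and C3-O2 are the new bonds, and they close a six-membered ring that holds O2. C9-C1 rises to a double bond. C8-C9, C1-C3 and C6-O2 each drop to a single bond. The path taken here is the exo one.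

What might a chemist make of this from the drawing alone? The forecaster reasoned that a carbonyl group with no activating partner would be a poor acceptor, so the step should be sluggish. It reasoned that the fluoromethyl group would help somewhat and that the thienyl group would feed the diene. For the whole step, the forecaster reasoned that swapping two pi bonds for two sigma bonds should release energy. It thought that the strong carbonyl pi bond and the lost conjugation between the diene and the thienyl group would hold that gain back.

Ask for the barrier of this step and you can be handed several numbers, all correct, so it pays to say which one you mean. How high is the climb, then?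

Here the level is ωB97M-V/def2-TZVP//B3LYP-D3(BJ)/def2-SVP in the gas phase, energies are told in electronic energy and a barrier is measured from the separated molecules, save where something else is named.

The calculation gives a 27.2 kcal/mol barrier in electronic energy above the separated molecules at ωB97M-V/def2-TZVP//B3LYP-D3(BJ)/def2-SVP in the gas phase.

The blind forecast of 27.0 kcal/mol for the barrier in electronic energy above the separated molecules at ωB97M-V/def2-TZVP//B3LYP-D3(BJ)/def2-SVP in the gas phase turned out 0.2 kcal/mol too low, which counts as a hit.

Now take the kinds of energy in turn, starting from that bare electronic figure. First in line is a 29.6 kcal/mol barrier in electronic energy with zero-point energy above the separated molecules at ωB97M-V/def2-TZVP//B3LYP-D3(BJ)/def2-SVP in the gas phase. The enthalpy of activation is the heat content of the saddle point minus that of the separated molecules. Next comes a 28.4 kcal/mol barrier in enthalpy above the separated molecules at ωB97M-V/def2-TZVP//B3LYP-D3(BJ)/def2-SVP in the gas phase. The step to free energy gives a 43.2 kcal/mol barrier in free energy (harmonic, 1 atm) above the separated molecules at ωB97M-V/def2-TZVP//B3LYP-D3(BJ)/def2-SVP in the gas phase. The other treatment of the low modes gives a 43.7 kcal/mol barrier in free energy (low modes after Grimme, 1 atm) above the separated molecules at ωB97M-V/def2-TZVP//B3LYP-D3(BJ)/def2-SVP in the gas phase. The other standard state pairs a 41.4 kcal/mol barrier in free energy (harmonic, 1 M) above the separated molecules at ωB97M-V/def2-TZVP//B3LYP-D3(BJ)/def2-SVP in the gas phase with a 41.8 kcal/mol barrier in free energy (low modes after Grimme, 1 M) above the separated molecules at ωB97M-V/def2-TZVP//B3LYP-D3(BJ)/def2-SVP in the gas phase.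

Now keep the structures fixed and change the method.

On the geometries optimised at B3LYP-D3(BJ)/def2-SVP, the saddle point's and those of the minima on both sides, the barrier in electronic energy above the separated molecules in the gas phase comes to 21.2 kcal/mol at B3LYP-D3(BJ)/def2-SVP, 26.3 kcal/mol at B3LYP-D3(BJ)/def2-TZVP, 19.5 kcal/mol at PBE0-D3(BJ)/def2-SVP, 24.9 kcal/mol at ωB97X-D/def2-SVP and 27.2 kcal/mol at ωB97M-V/def2-TZVP.

Staying with the same functional, from B3LYP-D3(BJ)/def2-SVP to B3LYP-D3(BJ)/def2-TZVP//B3LYP-D3(BJ)/def2-SVP the barrier, counted from the separated molecules, rises by 5.1 kcal/mol; both barriers are in electronic energy in the gas phase. Two other functionals on the same basis set come next. From B3LYP-D3(BJ)/def2-SVP to PBE0-D3(BJ)/def2-SVP//B3LYP-D3(BJ)/def2-SVP the barrier, counted from the separated molecules, falls by 1.7 kcal/mol; both barriers are in electronic energy in the gas phase. From B3LYP-D3(BJ)/def2-SVP to ωB97X-D/def2-SVP//B3LYP-D3(BJ)/def2-SVP the barrier, counted from the separated molecules, rises by 3.7 kcal/mol; both barriers are in electronic energy in the gas phase.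

Solvent comes last. Going from the gas phase to a conductor-like polarizable continuum model of acetonitrile at B3LYP-D3(BJ)/def2-SVP, in electronic energy, raises the barrier, counted from the separated molecules, by 1.2 kcal/mol. Going from the gas phase to the SMD (solvation model based on density) continuum model of acetonitrile at B3LYP-D3(BJ)/def2-SVP, in electronic energy, moves the barrier, counted from the separated molecules, by 1.0 kcal/mol: the two values count as about the same. Going from the gas phase to a conductor-like polarizable continuum model of toluene at B3LYP-D3(BJ)/def2-SVP, in electronic energy, moves the barrier, counted from the separated molecules, by 0.7 kcal/mol: the two values count as about the same. Going from the gas phase to the SMD (solvation model based on density) continuum model of toluene at B3LYP-D3(BJ)/def2-SVP, in electronic energy, raises the barrier, counted from the separated molecules, by 1.1 kcal/mol.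

That leaves where the step leads, which is the ring product `FC[C@@H]1OCC=C[C@H]1c1cccs1`.

The step ends at a reaction energy of -24.3 kcal/mol in electronic energy between the separate, relaxed molecules of the two sides at ωB97M-V/def2-TZVP//B3LYP-D3(BJ)/def2-SVP in the gas phase.

The blind forecast of -13.0 kcal/mol for the reaction energy in electronic energy between the separate, relaxed molecules of the two sides at ωB97M-V/def2-TZVP//B3LYP-D3(BJ)/def2-SVP in the gas phase turned out 11.3 kcal/mol too high.

The path itself shows a reaction energy of -21.7 kcal/mol in electronic energy between the minima at the two ends of the path at ωB97M-V/def2-TZVP//B3LYP-D3(BJ)/def2-SVP in the gas phase.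

The calculation also has a reaction energy of -17.6 kcal/mol in electronic energy between the minima at the two ends of the path at B3LYP-D3(BJ)/def2-SVP in the gas phase.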